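How high is the barrier when the acetyl group on this ring moves to the next ring carbon, and what happens to its bonds on the way?

Let us start with what is drawn: `C[C:9](=O)[C@:7]1(C)[CH:2]=[CH:8][C:6](c2ccc(F)cc2)=[CH:3]1>>C[C:9](=O)[C@H:2]1[C:7](C)=[CH:3][C:6](c2ccc(F)cc2)=[CH:8]1`. On the left, C9, the carbonyl carbon of the acetyl group, sits on C7, and C7 also carries a methyl group. Right next to C7 stands C2, a ring carbon with one hydrogen, double-bonded to C8. On its other side C7 is joined to C3, which is double-bonded to C6. The fluorophenyl ring sits on C6, between C3 and C8. On the right, C9 sits on C2, which keeps its hydrogen, and C7 keeps its methyl group. So C9-C2 forms and C9-C7 breaks. In the ring, C7-C3 rises to a double bond, C8-C6 rises to a double bond, C2-C8 drops to a single bond and C6-C3 drops to a single bond.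

The step drawn here, read from left to right, is a [1,5]-sigmatropic shift of an acyl group around a cyclopentadiene ring.

The forecaster reasoned that C9 would bridge C7 and C2 roughly symmetrically at a single transition state, so the path should run in one stage. The forecaster argued that a low-lying empty orbital on C9 would overlap with the diene system and stabilise the bridged geometry. It expected a moderate barrier for an easy acyl shift. The forecaster judged the two isomers nearly equal in stability, and it expected a transition state about midway along the path. C9-C7 and C9-C2 should then change in step.

Now follow the path. Barriers are counted from the minimum at the reactant end of the path; unless something else is named they are given in electronic energy, in the gas phase, at B3LYP-D3(BJ)/def2-SVP. The bond orders are of Wiberg's kind, in the IAO basis.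

Take the atoms C9, C7 and C2: 24% into the stretch of the path in which the bonds change, the electronic energy at B3LYP-D3(BJ)/def2-SVP in the gas phase stands at 9.3 kcal/mol above the minimum at the reactant end of the path; C9-C2 is 2.17 Å long (bond order 0.11), C9-C7 is 1.65 Å long (0.79).

Where does the transition state lie? The transition state lies at 51% of the stretch of the path in which the bonds change. The blind forecast that the transition state would be central holds: judged by how far the bond changes have come, the transition state is central.

How high is the climb? The calculation gives an 18.9 kcal/mol barrier in electronic energy above the minimum at the reactant end of the path at B3LYP-D3(BJ)/def2-SVP in the gas phase. Beside it stands a 21.7 kcal/mol barrier in electronic energy above the minimum at the reactant end of the path at ωB97M-V/def2-TZVP//B3LYP-D3(BJ)/def2-SVP in the gas phase. The blind forecast of 23.0 kcal/mol for the barrier in electronic energy above the minimum at the reactant end of the path at B3LYP-D3(BJ)/def2-SVP in the gas phase was 4.1 kcal/mol too high.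

The blind forecast that the two bonds would change together along the path is left without a verdict here. The forecast that the path would run in one stage holds: along the path the bonds change in one stage.

Return to C9-C2 and C9-C7: 97% into the stretch of the path in which the bonds change, the electronic energy at B3LYP-D3(BJ)/def2-SVP in the gas phase stands at 3.0 kcal/mol above the minimum at the reactant end of the path; C9-C2 is 1.58 Å long (bond order 0.87), C9-C7 is 2.28 Å long (0.07). At 97% of that stretch the path is not yet at its end: the energy there lies 5.8 kcal/mol above the minimum at the product end of the path. The step has a -2.8 kcal/mol reaction energy in electronic energy between the minima at the two ends of the path at B3LYP-D3(BJ)/def2-SVP in the gas phase.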